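In `C1CC[CH:1]=[N+:7]([O-:5])C1.C/[CH:6]=[CH:8]\[N+](=O)[O-]>>C[C@H:6]1[O:5][N:7]2CCCC[C@H:1]2[C@H:8]1[N+](=O)[O-]` two bonds have to be made, C1-C8 and O5-C6, and no bond breaks as drawn. C1-N7 drops to a single bond, and C8-C6 drops to a single bond as well. The step drawn here, read from left to right, is a 1,3-dipolar cycloaddition of a nitrone to an alkene. One partner is `[O-:5][N+:7]1=[CH:1]CCCC1`, a six-membered ring of N7, C1 and four methylene groups. N7 carries a formal positive charge, is doubly bonded to C1 and bears O5, which carries a formal negative charge. C1 also holds one hydrogen. The other partner is `C/[CH:6]=[CH:8]\[N+](=O)[O-]`, an alkene whose two carbons are C6, bearing a methyl group, and C8, bearing the nitro group. C1 pairs with C8 and O5 with C6, so C1, N7, O5, C6 and C8 close a new ring. The product `C[C@H:6]1[O:5][N:7]2CCCC[C@H:1]2[C@H:8]1[N+](=O)[O-]` holds this five-membered ring, fused along C1-N7 to the six-membered ring. The formal charges on N7 and O5 are gone there, while the nitro group stays on C8 and the methyl group on C6. The reaction treated here runs through the endo transition state, with the nitro group as reference group, and the reacting atoms form a ring of five atoms.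

The level is B3LYP-D3(BJ)/def2-SVP in the gas phase, the energies are given in electronic energy and a barrier is counted from the complex of the two partners, unless something else is named. Bond orders are Wiberg bond orders in the IAO basis. On the climb the atoms to look at are O5 and C6 on one side, C1 and C8 on the other. 24% into the stretch of the path in which the bonds change, the electronic energy at B3LYP-D3(BJ)/def2-SVP in the gas phase stands at 5.1 kcal/mol above the complex of the two partners; C1-C8 is 2.63 Å long (bond order 0.09), O5-C6 is 2.10 Å long (0.26). Where does the transition state lie? 51% of the stretch of the path in which the bonds change lies before the transition state. How high does it stand? The climb to it is a 9.7 kcal/mol barrier at B3LYP-D3(BJ)/def2-SVP in the gas phase, in electronic energy, above the complex of the two partners, next to a 10.1 kcal/mol barrier at ωB97M-V/def2-TZVP//B3LYP-D3(BJ)/def2-SVP in the gas phase, in electronic energy, above the complex of the two partners. Which of the two forming bonds has come further there? At the transition state, C1-C8 is less advanced than O5-C6. How far along their change do the two forming bonds stand at that point? At the transition state the two forming bonds stand, on average, at 45% of their change in bond order; under 40% counts as early and over 60% as late, so it is central; the per cent of the stretch measures something else, the place on the way. Do C1-C8 and O5-C6 change together or one after the other? Along the path O5-C6 changes before C1-C8. Along the path the bonds change in one stage.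

Beyond the transition state the bonds to look at are again C1-C8 and O5-C6. 97% into the stretch of the path in which the bonds change, the electronic energy at B3LYP-D3(BJ)/def2-SVP in the gas phase stands at 5.1 kcal/mol below the complex of the two partners; C1-C8 is 1.66 Å long (bond order 0.86), O5-C6 is 1.47 Å long (0.90). At 97% of that stretch the path is not yet at its end: the energy there lies 6.5 kcal/mol above the minimum at the product end of the path. The step comes out with a reaction energy of -11.6 kcal/mol at B3LYP-D3(BJ)/def2-SVP in the gas phase, in electronic energy, between the minima at the two ends of the path.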